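Let us put both starting molecules on the board: `COC(OC)[C:2](=[C:4]=[O:3])[C:1](C)=[O:8]` and `CO[C:9]#[CH:7]`. In the larger one, C2 carries three things: a carbon with two methoxy groups, the ketene unit of C4 and O3, and the acetyl carbon C1 with its oxygen O8. In the smaller one, the two ends of the alkyne are different: C9 bears the methoxy group and C7 bears the hydrogen. We are building a new ring from these two molecules, and the atoms that must find the alkyne are C4 and O8. Each of them takes one alkyne carbon, and there are two ways of pairing them.

One pairing, drawn whole, is `COC(OC)[C:2](=[C:4]=[O:3])[C:1](C)=[O:8].CO[C:9]#[CH:7]>>COC(OC)[c:2]1[c:4](=[O:3])[c:9](OC)[cH:7][o:8][c:1]1C`. Here O8-C7 forms and C4-C9 forms, and the substituted carbon ends up on the ketene carbon. The other pairing is `COC(OC)[C:2](=[C:4]=[O:3])[C:1](C)=[O:8].CO[C:9]#[CH:7]>>COC(OC)[c:2]1[c:4](=[O:3])[cH:7][c:9](OC)[o:8][c:1]1C`. Here O8-C9 forms and C4-C7 forms, and the substituted carbon ends up on the acyl oxygen. Both products carry a six-membered ring with one oxygen in it. On both paths C1-C2 rises to a double bond, while O8-C1 and C2-C4 each drop to a single bond and C7-C9 drops from a triple to a double bond. The paths share all of that, and they part only over which end of the alkyne goes where.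

So we have three things to ask. How long are the two new bonds at each transition state? How high does each barrier stand above the common zero? And what do the charges look like at the two saddle points?

Take the lengths. In the calculation we meet lengths of 2.15 Å for O8-C7 and 2.08 Å for C4-C9 at the transition state of the substituted carbon at ketene carbon path. The rival structure shows lengths of 2.56 Å for O8-C9 and 2.04 Å for C4-C7 at the transition state of the substituted carbon at acyl oxygen path. For the talk of progress along these bonds, and for the charges further down, the charges are IAO charges and the bond orders are of Wiberg's kind, in the IAO basis, at B3LYP-D3(BJ)/def2-SVP. At the transition state of the substituted carbon at acyl oxygen path, O8-C9 is less advanced than C4-C7. The transition state is early in both paths.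

Now the heights of the two saddle points. Barriers are counted from the separated molecules; unless something else is named they are given in electronic energy, in the gas phase, at ωB97M-V/def2-TZVP//B3LYP-D3(BJ)/def2-SVP. Going from the substituted carbon at ketene carbon path to the substituted carbon at acyl oxygen path lowers the barrier in electronic energy above the separated molecules at ωB97M-V/def2-TZVP//B3LYP-D3(BJ)/def2-SVP in the gas phase by 14.0 kcal/mol, from 27.2 kcal/mol to 13.2 kcal/mol. The substituted carbon at acyl oxygen path is favoured over the substituted carbon at ketene carbon path, of the paths computed. We can also look at the energies from the functional used for the geometries: the barrier in electronic energy above the separated molecules at B3LYP-D3(BJ)/def2-SVP in the gas phase on the substituted carbon at ketene carbon path, 19.9 kcal/mol, is higher than that on the substituted carbon at acyl oxygen path, 6.3 kcal/mol. And what of the two products, the far end of each path? Here the reaction energy in electronic energy between the separate, relaxed molecules of the two sides at ωB97M-V/def2-TZVP//B3LYP-D3(BJ)/def2-SVP in the gas phase on the substituted carbon at acyl oxygen path, -71.7 kcal/mol, is lower than that on the substituted carbon at ketene carbon path, -60.6 kcal/mol.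

Let us set the two saddle points side by side, atom by atom, starting at the ketene carbon. The charge on C4 at the transition state of the substituted carbon at ketene carbon path, 0.44 e, and that at the transition state of the substituted carbon at acyl oxygen path, 0.44 e, are about the same. Moving to the alkyne, the calculation places -0.17 e on C7 at the transition state of the substituted carbon at ketene carbon path and 0.10 e on C9. The rival structure carries 0.28 e on C9 at the transition state of the substituted carbon at acyl oxygen path and -0.31 e on C7. That leaves the oxygen of the acetyl group. The charge on O8 at the transition state of the substituted carbon at ketene carbon path, -0.43 e, is more positive than that at the transition state of the substituted carbon at acyl oxygen path, -0.51 e. Does the charge on O8 at the transition state go along with the barrier here? In this pair the lower barrier in electronic energy above the separated molecules at ωB97M-V/def2-TZVP//B3LYP-D3(BJ)/def2-SVP in the gas phase goes with the more negative charge on O8 at the transition state.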